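A: The bonds to make and break, on `FC(F)(F)[C@H:1]1[CH:2]=[N:7][CH2:6]1>>FC(F)(F)/[CH:1]=[CH:2]/[N:7]=[CH2:6]`: C1-C6 breaks. Nothing new has to be made between atoms that start unbonded; every other change is a change of order along the same skeleton.

B: Walk me round the ring of the reactant. Which atoms are in it?

A: Four: C1, C2, N7 and C6, with C6 joined back to C1. C1 carries the trifluoromethyl group and one hydrogen, C2 has one hydrogen, C6 has two, and N7 has none.

B: And the double bond in the reactant?

A: It is C2-N7, the one double bond as drawn, and it drops to a single bond.

B: The product is drawn with two double bonds. Where do they stand?

A: C1-C2 rises to a double bond, and N7-C6 rises to a double bond. The ring is gone, and an open chain runs from the trifluoromethyl group through C1, C2 and N7 to C6, a methylene end.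

B: What does each end atom keep as neighbours?

A: C1 keeps C2 and the carbon of the trifluoromethyl group. C6 keeps N7 and its two hydrogens.

B: Does any hydrogen change its atom?

A: None does. Each stays on the carbon that held it, and the three fluorines stay on theirs, so reactant and product are isomers.

B: What becomes of the stereocentre at C1?

A: It is a stereocentre in the reactant as drawn and an alkene carbon in the product. The C1-C2 double bond is drawn trans, with the trifluoromethyl group at one end and N7 at the other.

B: Any formal charges to keep track of?

A: None, on either side of the arrow.

B: No structure was relaxed in a solvent: each number there rests on single points at the gas-phase geometries and is set against the gas phase; energies are electronic, at B3LYP-D3(BJ)/def2-SVP, the barrier counted from the minimum at the reactant end of the path; 0.5 kcal/mol or less counts as about the same.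

A: For this ring opening the calculation finds a barrier of 34.3 kcal/mol in the gas phase.

B: With the conductor-like model, acetonitrile raises the barrier by 0.3 kcal/mol; toluene raises it by 0.2 kcal/mol: both count as about the same as in the gas phase.

A: With SMD, acetonitrile raises the barrier by 1.3 kcal/mol; toluene raises it by 0.9 kcal/mol.

B: For acetonitrile SMD leaves the barrier 1.0 kcal/mol above the conductor-like model's, the larger of the two gaps between the models.

A: Charges are IAO charges.

B: The labelled atoms are C1, C2, N7 and C6, the four ring atoms of the reactant as drawn; at them C1-C6 breaks, C1-C2 and N7-C6 rise to double bonds, and C2-N7 drops to a single bond.

A: The labelled atoms bear about as much charge, whatever its sign, at the transition state as at the reactant end of the path. Take 100 steps computed alike whose labelled atoms bear about as much charge, signs aside, at the transition state: acetonitrile in the conductor-like model lowers the barrier in 48 of them, leaves it about the same in 35 and raises it in 17; this step is among the 35 with about the same barrier; in SMD acetonitrile raises this step's barrier.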